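`[CH3:5][C:6](=[O:4])[N:2]([CH2:1]c1c(-c2ccccc2)ccnc1)[CH2:3]c1cc(cc(C(F)(F)F)c1)C(F)(F)F`

Begin with the neighbours of C6-N2, the bond your question is about: C6 holds O4 and the methyl carbon C5, while N2 holds the methylene carbons C1 and C3. Here is the whole molecule: `[CH3:5][C:6](=[O:4])[N:2]([CH2:1]c1c(-c2ccccc2)ccnc1)[CH2:3]c1cc(cc(C(F)(F)F)c1)C(F)(F)F` C1 leads to a pyridine ring with a phenyl ring on the adjacent ring carbon, and C3 leads to a benzene ring with trifluoromethyl groups at its meta positions. These large aromatic arms both hang from N2, and O4 and C5 wait across the bond from them. No bond forms or breaks here, and start and end share a drawing. You asked how the molecule travels from the start to the end, and at what cost.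

The step is a turn around the carbon-nitrogen bond of a tertiary amide.

The drawing leaves several questions open. Which arm faces O4 at each stage? What happens to C6-N2 on the way up? Does N2 keep its shape? Do the carbonyl and the methyl take part? Do the aromatic arms hold still? What does the trip cost, and where does it finish?

The neural network potential OrbMol v2 yielded the coordinates and energies.

Follow the arms from the carbonyl oxygen's point of view. C1 and C3 trade places: C1 is on the side of O4 in the starting form, C3 in the final form. The dihedral angle O4-C6-N2-C3 is about 175° in the starting form, 70° at the top of the barrier and about 0° in the final form. The dihedral angle O4-C6-N2-C1 reads -63° at the top of the barrier, against about 0° in the starting form and about 170° in the final form. At the top of the barrier C1 and C3 straddle the carbonyl plane and lean toward O4.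

Now read the bonds at the centre of the motion. In the starting form C6-N2 is 1.37 Å, at the top of the barrier 1.45 Å, in the final form 1.37 Å. In the starting form the angle sum at N2 is 360°, at the top of the barrier about 340°, in the final form 359°. Over on the carbonyl carbon, in the starting form C6-O4 is 1.22 Å, at the top of the barrier 1.20 Å, in the final form 1.22 Å. C6-C5 passes from 1.51 Å through 1.50 Å at the top of the barrier to 1.51 Å.

Then look outward, along the arms. A turn about N2-C3 comes with the motion, and a turn about N2-C1 comes with the motion.

OrbMol v2 stands in for ωB97M-V in def2-TZVPD.

That leaves your question about the cost, and the answer needs its scale stated.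

Barriers count from the first minimum, as gas-phase electronic energy.

The path from the starting form takes a climb of 18.2 kcal/mol to the saddle point.

The path began from a single initial conformer.

The end lies at 0.9 kcal/mol against the start, which counts as level.

Only one of the two paths over the top was calculated.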